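Which bonds must be made and broken in `[N-:7]=[N+:4]=[O:1].C1CC([CH:6]=[CH2:2])C1>>C1CC([C@@H:6]2[N:7]=[N:4][O:1][CH2:2]2)C1`, and what barrier does the calculation give for this step?

As drawn, from left to right, this step is a 1,3-dipolar cycloaddition of nitrous oxide to an alkene. The bonds to be made are O1-C2 and N7-C6. No sigma bond breaks: O1-N4 drops to a single bond, and C2-C6 drops to a single bond. Nitrous oxide, `[N-:7]=[N+:4]=[O:1]`, is a chain of three atoms, with the positive formal charge on the central N4 and the negative one on the terminal N7. The alkene `C1CC([CH:6]=[CH2:2])C1` has a terminal methylene carbon, C2, double-bonded to C6, which carries one hydrogen and a cyclobutane ring. The product `C1CC([C@H:6]2[CH2:2][O:1][N:4]=[N:7]2)C1` holds a new five-membered ring of three heteroatoms and two carbons, and no formal charges. In it C6, bearing the cyclobutane ring, is a stereocentre.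

Both barriers are electronic energies in the gas phase, counted from the separated molecules, on geometries from B3LYP-D3(BJ)/def2-SVP. 23.3 kcal/mol at B3LYP-D3(BJ)/def2-SVP, 26.4 kcal/mol at B3LYP-D3(BJ)/def2-TZVP: this step's barrier moves by +3.1 kcal/mol between the two. In its class the 284 steps computed alike have a median move of +3.4 kcal/mol; the middle eight tenths reach from +3.0 kcal/mol to +4.0 kcal/mol: this step lies inside that span. For a next step computed alike, put the B3LYP-D3(BJ)/def2-TZVP barrier at the B3LYP-D3(BJ)/def2-SVP barrier plus the class's median, allowance 0.6 kcal/mol: of the steps counted, eight of ten or more bear that out. Taken as it is, this step's barrier at B3LYP-D3(BJ)/def2-SVP misses the one at B3LYP-D3(BJ)/def2-TZVP by 3.1 kcal/mol; the sum with the median, 26.7 kcal/mol, is 0.3 kcal/mol off, within the allowance. This step belongs to the 284 steps counted.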